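The forecaster could see the structures, the bonds that change, the level and the medium, but it could see no number from the calculation.

The step as drawn runs `COC(=O)[N-:5]/[N+:4](C)=[N:1]/C.C[C:9]#[C:7]C(F)(F)F>>COC(=O)[N:5]1[N:4](C)[N:1](C)[C:7](C(F)(F)F)=[C:9]1C`. As drawn, from left to right, this step is a 1,3-dipolar cycloaddition of an azimine to an alkyne. Partner A is `C/[N:1]=[N+:4](\C)[N-:5]C(=O)OC`, which bears N1, N4 and N5, and partner B is `C[C:9]#[C:7]C(F)(F)F`, which bears C7 and C9.

What do the structures show? N5 carries the ester group and the formal negative charge. N4, the central nitrogen, carries a methyl group and the formal positive charge. N1 carries a methyl group and is double-bonded to N4. A triple bond joins C7, which bears the trifluoromethyl group, to C9, which bears a methyl group. N1-C7 and N5-C9 are the two new bonds. The product holds a five-membered ring of three nitrogens and two carbons.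

How far should each new bond have come at the saddle point? The forecaster reasoned that the two ends of partner A were unequal. It expected N5 to remain the more nucleophilic end, even with the ester group draining part of its charge. It thought N1 would be the more electrophilic end. The forecaster reasoned that the trifluoromethyl group on C7 would make C9 the preferred site for nucleophilic attack. It expected N5-C9 to be clearly more advanced than N1-C7, and it assigned each bond a length on that footing.

How high should the barrier be? The forecaster expected partner A to be reactive, with a small frontier gap. It expected the electron-poor alkyne to lower the barrier further. It also expected a cost from the bending of the linear partner B. The start from a loosely bound complex should add an entropic penalty. From these opposing pulls the forecaster inferred a figure for the barrier.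

What should the transition state look like? The forecaster expected the alkyne to be only partly bent there. It pictured a central transition state.

What stands at the saddle point in the calculation? The optimised structure has a single imaginary frequency of 271i cm-1. Its bond on the methyl-bearing imine side comes with N1-C7 at 2.16 Å at the transition state. The forecast of 2.45 Å for N1-C7 came out 0.29 Å too long. The bond on the ester side comes with N5-C9 at 2.16 Å. The forecast of 2.12 Å for N5-C9 came out 0.04 Å too short, which counts as a hit. The path ends with N1-C7 at 1.41 Å at the product end of the path and N5-C9 at 1.44 Å.

How far have the bonds come by that point? By bond order is meant the Wiberg bond order in the IAO basis, by charge the IAO charge, at B3LYP-D3(BJ)/def2-SVP. The path runs in one stage, and along the path N5-C9 and N1-C7 change together. The saddle point shows an N1-C7 bond order of 0.32 at the transition state and an N5-C9 bond order of 0.31. The forecast that N5-C9 would be clearly more advanced than N1-C7 does not hold: the two bond orders are nearly equal. Beside them stand an N1-N4 bond order of 1.41 and a C7-C9 bond order of 2.37. On average the two forming bonds stand at 30% of their change in bond order. The blind forecast that the transition state would be central does not hold: the saddle point is early.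

What does the climb cost? Unless something else is named, an energy here is a free energy (low modes after Grimme, 1 M) at ωB97M-V/def2-TZVP on geometries from B3LYP-D3(BJ)/def2-SVP in the gas phase, and a barrier is counted from the complex of the two partners. Looking at the two partners apart, the electronic distortion energy of partner B at B3LYP-D3(BJ)/def2-SVP in the gas phase, 14.8 kcal/mol, is larger than that of partner A, 6.5 kcal/mol. The 6.5 kcal/mol of electronic energy to distort partner A, the 14.8 kcal/mol of electronic energy to distort partner B and the electronic interaction energy of -18.4 kcal/mol between them add up to the barrier of 2.9 kcal/mol in electronic energy above the separated molecules at B3LYP-D3(BJ)/def2-SVP in the gas phase. The step as a whole comes with a reaction energy of -43.4 kcal/mol in free energy (low modes after Grimme, 1 M) between the minima at the two ends of the path at ωB97M-V/def2-TZVP//B3LYP-D3(BJ)/def2-SVP in the gas phase. The climb itself comes out as a barrier in free energy (low modes after Grimme, 1 M) above the complex of the two partners at ωB97M-V/def2-TZVP//B3LYP-D3(BJ)/def2-SVP in the gas phase that comes to 21.3 kcal/mol. The blind forecast of 22.0 kcal/mol for the barrier in free energy (low modes after Grimme, 1 M) above the complex of the two partners at ωB97M-V/def2-TZVP//B3LYP-D3(BJ)/def2-SVP in the gas phase came out 0.7 kcal/mol too high, which counts as a hit.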